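The two starting molecules are the diazo compound `C[CH:3]=[N+:2]=[N-:6]` and the nitroalkene `C[C:1]([N+](=O)[O-])=[CH2:8]`. In the diazo compound, C3 carries a methyl group and a hydrogen and is joined through N2 to the terminal nitrogen N6. In the nitroalkene, C1 carries a methyl group and the nitro group, while C8 is a plain methylene end. Each of the four paths closes a five-membered ring that keeps a nitrogen-nitrogen double bond, and the reacting atoms form a ring of five atoms at each transition state. The fork has two levels. On path 1 and path 2 the new bonds are C3-C8 and N6-C1, which gives `C[C@H:3]1[CH2:8][C@:1](C)([N+](=O)[O-])[N:6]=[N:2]1` and `C[C@H:3]1[CH2:8][C@@:1](C)([N+](=O)[O-])[N:6]=[N:2]1`. On path 3 and path 4 the new bonds are C3-C1 and N6-C8, which gives `C[C@@H:3]1[N:2]=[N:6][CH2:8][C@@:1]1(C)[N+](=O)[O-]` and `C[C@H:3]1[N:2]=[N:6][CH2:8][C@@:1]1(C)[N+](=O)[O-]`. Within each pair the products differ only in the configuration at the two stereocentres, that is, in whether the methyl group on C3 ends up on the same side of the ring as the methyl group or as the nitro group on C1.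

The forecaster reasoned that the nitro group would make the alkene electron-poor and that the empty orbital of the alkene would have its largest lobe on C8. It reasoned that the nucleophilic C3 should therefore bond to C8, so that path 1 and path 2 would lie below path 3 and path 4. Joining C3 directly to C1 was expected to be electronically mismatched and to bring two substituted carbons against each other. Within each pair the forecaster argued that placing the two methyl groups on one side should cost less than placing the methyl group of C3 beside the nitro group. The forecaster expected that path 1 would therefore lie below path 2 and that path 3 would lie below path 4.

On the convention of the energies: unless something else is named, an energy here is an electronic energy at ωB97M-V/def2-TZVP on geometries from B3LYP-D3(BJ)/def2-SVP in the gas phase, and a barrier is counted from the separated molecules. The ranking of the four barriers: the blind forecast that the barriers would rise in the order path 1, path 2, path 3 and path 4 does not hold: in rising order of the barrier in electronic energy above the separated molecules at ωB97M-V/def2-TZVP//B3LYP-D3(BJ)/def2-SVP in the gas phase: path 2, 5.8 kcal/mol, and path 1, 6.7 kcal/mol, about the same; path 4, 8.8 kcal/mol; path 3, 9.9 kcal/mol. For the first two of them, the barrier in electronic energy above the separated molecules at ωB97M-V/def2-TZVP//B3LYP-D3(BJ)/def2-SVP in the gas phase of path 2 and that of path 1 lie 0.9 kcal/mol apart, which counts as about the same, and path 2 and path 1 lie too close to name a winner. Across the regiochemical divide, the barrier in electronic energy above the separated molecules at ωB97M-V/def2-TZVP//B3LYP-D3(BJ)/def2-SVP in the gas phase of path 3 lies 4.1 kcal/mol above that of path 2.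

The geometries of the saddle points come next, taken path by path. Two terms need fixing: by bond order is meant the Wiberg bond order in the IAO basis, by charge the IAO charge, at B3LYP-D3(BJ)/def2-SVP. The optimised saddle point has C3-C1 at 2.32 Å and N6-C8 at 2.12 Å at the transition state of path 3. Its stereochemical partner has C3-C1 at 2.31 Å and N6-C8 at 2.11 Å at the transition state of path 4. In the other pair the calculation finds C3-C8 at 2.17 Å and N6-C1 at 2.48 Å at the transition state of path 1, and C3-C8 is further along than N6-C1 at the transition state of path 1. The remaining structure shows C3-C8 at 2.16 Å and N6-C1 at 2.47 Å at the transition state of path 2, and at the transition state of path 2, N6-C1 is less advanced than C3-C8. As for the position along the way, the transition state is early in all four paths.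

Now the reaction energies. The ring closure comes to a reaction energy on path 3 of -40.4 kcal/mol in electronic energy between the separate, relaxed molecules of the two sides at ωB97M-V/def2-TZVP//B3LYP-D3(BJ)/def2-SVP in the gas phase. Its partner comes to a reaction energy on path 4 of -40.7 kcal/mol in electronic energy between the separate, relaxed molecules of the two sides at ωB97M-V/def2-TZVP//B3LYP-D3(BJ)/def2-SVP in the gas phase. In the other pair the computed values are a reaction energy on path 1 of -42.0 kcal/mol in electronic energy between the separate, relaxed molecules of the two sides at ωB97M-V/def2-TZVP//B3LYP-D3(BJ)/def2-SVP in the gas phase and a reaction energy on path 2 of -41.7 kcal/mol in electronic energy between the separate, relaxed molecules of the two sides at ωB97M-V/def2-TZVP//B3LYP-D3(BJ)/def2-SVP in the gas phase. Does the reaction energy go along with the barrier here? Among the four paths, in every pair that differs in both, the lower barrier in electronic energy above the separated molecules at ωB97M-V/def2-TZVP//B3LYP-D3(BJ)/def2-SVP in the gas phase goes with the lower reaction energy between the separate, relaxed molecules of the two sides; in two further pairs the barrier differs though the reaction energy does not.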